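Groups on the reacting atoms, as drawn. The methoxy member is the diene `CO/[CH:7]=[CH:4]/[CH:3]=[CH:1]/C` with the aldehyde `FC[CH:8]=[O:2]`; the other member swaps in the diene `C/[CH:1]=[CH:3]/[CH:4]=[CH:7]/CO` and keeps the aldehyde. Each diene has a methyl group on C1, and the aldehyde has a fluoromethyl group on C8. The one change is the group on C7: a methoxy group with its oxygen bonded straight to C7, or a hydroxymethyl group with its oxygen one carbon removed. C7 is itself a reacting atom, so the change sits right where a bond forms.

Full reaction for each, to keep the labels straight: `CO/[CH:7]=[CH:4]/[CH:3]=[CH:1]/C.FC[CH:8]=[O:2]>>CO[C@@H:7]1[CH:4]=[CH:3][C@H:1](C)[C@@H:8](CF)[O:2]1` and `C/[CH:1]=[CH:3]/[CH:4]=[CH:7]/CO.FC[CH:8]=[O:2]>>C[C@@H:1]1[CH:3]=[CH:4][C@H:7](CO)[O:2][C@H:8]1CF`. Two bonds form, C1-C8 and C7-O2, and a ring of six atoms closes. C8-O2, C1-C3 and C4-C7 each drop to a single bond, and C3-C4 rises to a double bond.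

The forecaster expected C1-C8 to lead and C7-O2 to lag. That should leave partial positive character on C7. The forecaster reasoned that a methoxy group on C7 would stabilise this through lone-pair donation. It expected the same group to boost nucleophilicity at C1 as well. The forecaster thought the hydroxymethyl oxygen would be unable to conjugate with the diene. The forecaster concluded that the methoxy member should have the lower barrier and that the gap should be clear.

Now the energies: the level is ωB97M-V/def2-TZVP//B3LYP-D3(BJ)/def2-SVP in the gas phase, the energies are given in electronic energy and a barrier is counted from the separated molecules, unless something else is named. The blind forecast that the methoxy member would have the lower barrier holds: the barrier in electronic energy above the separated molecules at ωB97M-V/def2-TZVP//B3LYP-D3(BJ)/def2-SVP in the gas phase for the hydroxymethyl member, 21.0 kcal/mol, is higher than that for the methoxy member, 19.9 kcal/mol. As for the size, the blind forecast of 5.0 kcal/mol for the gap by which the methoxy member would lie below the other, both barriers taken in electronic energy above the separated molecules at ωB97M-V/def2-TZVP//B3LYP-D3(BJ)/def2-SVP in the gas phase, came out 3.9 kcal/mol too large. With the hydroxymethyl group on C7, the barrier in electronic energy above the separated molecules at ωB97M-V/def2-TZVP//B3LYP-D3(BJ)/def2-SVP in the gas phase of the hydroxymethyl member lies 1.1 kcal/mol above that of the methoxy member.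

On to the two exo transition states. Bond orders are Wiberg bond orders in the IAO basis and charges are IAO charges, at B3LYP-D3(BJ)/def2-SVP. The bond to ask about is the one at the changed atom, C7-O2. In the calculation, the share of its change in bond order that C7-O2 has made at the transition state of the methoxy member, 29%, is smaller than that at the transition state of the hydroxymethyl member, 35%. For the methoxy member taken alone, C1-C8 is further along than C7-O2 at the transition state of the methoxy member.

Then the other end of the diene, with C1-C8 and its two carbons: the two members are about the same in the share of its change in bond order that C1-C8 has made, the charge on C1 and the charge on C8, all at the transition state.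

Back on the changed carbon, the charge on C7 at the transition state of the methoxy member, 0.21 e, is more positive than that at the transition state of the hydroxymethyl member, 0.01 e. At its partner O2, the charge on O2 at the transition state of the hydroxymethyl member, -0.47 e, is more positive than that at the transition state of the methoxy member, -0.50 e.

Where the step ends: the reaction energy in electronic energy between the separate, relaxed molecules of the two sides at ωB97M-V/def2-TZVP//B3LYP-D3(BJ)/def2-SVP in the gas phase for the hydroxymethyl member, -29.8 kcal/mol, is higher than that for the methoxy member, -31.9 kcal/mol.

A final pair of barriers: the barrier in electronic energy above the separated molecules at B3LYP-D3(BJ)/def2-SVP in the gas phase for the methoxy member, 13.7 kcal/mol, and that for the hydroxymethyl member, 13.4 kcal/mol, are about the same.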